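`CO[C:7](=O)[C@@:9]1(C)[CH:2]=[CH:3][C:4](c2ccccn2)=[CH:1]1`

Let us start with the ring. The molecule is built on a five-membered carbon ring. C9 carries a methyl group and the ester group, whose carbonyl carbon is C7. On one side of C9 stands C1, a ring carbon with one hydrogen, doubly bonded to C4, and C4 bears the pyridyl group. On the other side of C9 stands C2, doubly bonded to C3, and C3 is singly bonded to C4, which completes the ring. Here is the step as drawn: `CO[C:7](=O)[C@@:9]1(C)[CH:2]=[CH:3][C:4](c2ccccn2)=[CH:1]1>>CO[C:7](=O)[C@H:1]1[C:9](C)=[CH:2][CH:3]=[C:4]1c1ccccn1`. The step drawn here, read from left to right, is a [1,5]-sigmatropic shift of an acyl group around a cyclopentadiene ring.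

Reading the two ends side by side, we see C7 leave C9 and arrive at C1: C7-C9 breaks and C7-C1 forms. The methyl group stays on C9, the pyridyl group stays on C4, and C1 keeps its hydrogen. The ring rearranges its double bonds: C9-C2 rises to a double bond, C4-C3 rises to a double bond, C1-C4 drops to a single bond and C3-C2 drops to a single bond.

How high is the saddle point between these two structures? And how much does that figure move when we change the method or the surroundings? We begin by fixing our terms: unless something else is named, an energy here is an electronic energy at ωB97M-V/def2-TZVP on geometries from B3LYP-D3(BJ)/def2-SVP in the gas phase, and a barrier is counted from the reactant at its lowest located minimum. The step meets a barrier in electronic energy above the reactant at its lowest located minimum at ωB97M-V/def2-TZVP//B3LYP-D3(BJ)/def2-SVP in the gas phase that comes to 29.4 kcal/mol.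

Now we keep the structures and change the method. On the geometries optimised at B3LYP-D3(BJ)/def2-SVP, the saddle point's and those of the minima on both sides, the barrier in electronic energy above the reactant at its lowest located minimum in the gas phase comes to 26.5 kcal/mol at B3LYP-D3(BJ)/def2-SVP, 27.5 kcal/mol at B3LYP-D3(BJ)/def2-TZVP, 27.4 kcal/mol at M06-2X/6-31G(d) and 29.4 kcal/mol at ωB97M-V/def2-TZVP. We can take the shifts one at a time. Going from B3LYP-D3(BJ)/def2-SVP to B3LYP-D3(BJ)/def2-TZVP//B3LYP-D3(BJ)/def2-SVP, in electronic energy in the gas phase, moves the barrier, counted from the reactant at its lowest located minimum, by 1.0 kcal/mol, which counts as about the same. Beside it, going from B3LYP-D3(BJ)/def2-SVP to M06-2X/6-31G(d)//B3LYP-D3(BJ)/def2-SVP, in electronic energy in the gas phase, moves the barrier, counted from the reactant at its lowest located minimum, by 0.9 kcal/mol, which counts as about the same.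

Last comes the medium, with two solvents and two continuum models for each. Going from the gas phase to a conductor-like polarizable continuum model of acetonitrile at B3LYP-D3(BJ)/def2-SVP, in electronic energy, moves the barrier, counted from the reactant at its lowest located minimum, by 0.5 kcal/mol, which counts as about the same, and going from the gas phase to the SMD (solvation model based on density) continuum model of acetonitrile at B3LYP-D3(BJ)/def2-SVP, in electronic energy, moves the barrier, counted from the reactant at its lowest located minimum, by 0.6 kcal/mol, which counts as about the same. Then, going from the gas phase to a conductor-like polarizable continuum model of toluene at B3LYP-D3(BJ)/def2-SVP, in electronic energy, moves the barrier, counted from the reactant at its lowest located minimum, by 0.2 kcal/mol, which counts as about the same, and going from the gas phase to the SMD (solvation model based on density) continuum model of toluene at B3LYP-D3(BJ)/def2-SVP, in electronic energy, moves the barrier, counted from the reactant at its lowest located minimum, by 0.3 kcal/mol, which counts as about the same.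

Where does the step lead, once C7 sits on C1? The calculation finds a reaction energy of -5.6 kcal/mol in electronic energy between the minima at the two ends of the path at ωB97M-V/def2-TZVP//B3LYP-D3(BJ)/def2-SVP in the gas phase. The step also shows a reaction energy of -7.5 kcal/mol in electronic energy between the minima at the two ends of the path at B3LYP-D3(BJ)/def2-SVP in the gas phase.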